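`CC/[CH:5]=[N+:1](/C)[O-:9].FC(F)(F)C[C:3]#[CH:4]>>CC[C@H:5]1[N:1](C)[O:9][CH:4]=[C:3]1CC(F)(F)F`

`C=C/[CH:5]=[N+:1](/C)[O-:9].FC(F)(F)C[C:3]#[CH:4]>>C=C[C@@H:5]1[N:1](C)[O:9][CH:4]=[C:3]1CC(F)(F)F`

The pair shown is made of two reactions of a single class: each time, from left to right as drawn, a 1,3-dipolar cycloaddition of a nitrone to an alkyne.

Same in both the ethyl member and the vinyl member: the alkyne partner, with a triple bond between C3 and C4, a hydrogen on C4 and a trifluoroethyl group on C3; and the nitrone core, with C5 double-bonded to N1, and O9 and a methyl group on N1. The left-hand side of each member is two separate molecules, nitrone and alkyne. The right-hand side is one molecule, built around a five-membered ring of C5, N1, O9, C4 and C3. Two new bonds close that ring: C5-C3 and O9-C4. C5-N1 drops to a single bond. C3-C4 is a double bond on the right-hand side. The positive formal charge on N1 and the negative one on O9 are gone on the right-hand side, and C5 is a stereocentre there. The one group that is changed is the substituent on C5: ethyl in the ethyl member, vinyl in the vinyl member. On the left-hand side it sits on C5, a carbon of the double bond to N1. On the right-hand side it sits on C5 as a ring carbon, bonded to both N1 and C3. On each side, then, the group stands directly on an atom whose bonds change.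

The structures of reactants and products were optimised once, at B3LYP-D3(BJ)/def2-SVP, and their harmonic frequencies come from that level too; two reaction energies within 1.0 kcal/mol of each other are too close to call; otherwise the more negative one is named as the lower; neither the level nor the medium changes: each number is a reaction energy at B3LYP-D3(BJ)/def2-SVP in the gas phase; one definition serves both members: right-hand side less left-hand side, taken between the separate, relaxed molecules of the two sides; the conditions behind a free energy are an ideal gas at 1 atm for each molecule, and 298.15 K; a product that is one molecule has less free motion than the two reactants had, and only the free energy counts that loss of entropy. In electronic energy the ethyl member shows a reaction energy of -51.4 kcal/mol, the vinyl member one of -45.6 kcal/mol; the two differ by 5.8 kcal/mol, with the ethyl member the lower. For the reaction energy in free energy the calculation returns -34.4 kcal/mol for the ethyl member and -28.8 kcal/mol for the vinyl member, so that the ethyl member lies 5.6 kcal/mol lower. The difference, the vinyl member's reaction energy less the ethyl member's, is itself a reaction energy: that of a formal exchange, the vinyl member's reaction run forwards and the ethyl member's run backwards. From electronic energy to free energy, +17.0 kcal/mol is the shift of the ethyl member's reaction energy and +16.8 kcal/mol that of the vinyl member's; the difference was +5.8 kcal/mol and becomes +5.6 kcal/mol: a change of 0.2 kcal/mol. For 480 counted pairs from 459 reactions of the class, by size, reaction energies shift by 16.8 kcal/mol in the median and differences change by 0.5 kcal/mol; eight in ten differences change by no more than 1.1 kcal/mol; a lower member is named in electronic energy in 313 pairs; in free energy that member stays lower in 283, gives way in none, and the call is too close in 30; this pair is one of the pairs counted for the class. Given a further pair from this class, estimate the difference in free energy by the one in electronic energy; eight times out of ten the two lie within 1.1 kcal/mol; the lower member stays the lower in 283 of 313 pairs that can be ranked; for a single reaction energy the median shift is 16.8 kcal/mol: at least twice a difference's 0.5 kcal/mol; the accuracy of the harmonic treatment is not what these counts test. Held against that rule, this pair's difference changes by 0.2 kcal/mol, within the rule's 1.1 kcal/mol; and the ethyl member keeps the lower reaction energy from electronic energy to free energy.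

How often such an estimate holds was counted on some computed cases of the class; for further cases it may hold less often.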